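`CC(C)/[CH:6]=[S+:9]/[O-:4].c1coc([C:7]#[CH:5])c1>>CC(C)[C@@H:6]1[S:9][O:4][CH:5]=[C:7]1c1ccco1`

`Clc1ccc(/[CH:6]=[S+:9]/[O-:4])cc1.c1coc([C:7]#[CH:5])c1>>Clc1ccc([C@@H:6]2[S:9][O:4][CH:5]=[C:7]2c2ccco2)cc1`

The two reactions drawn here belong to one class: read from left to right, each is a 1,3-dipolar cycloaddition of a sulfine (a thiocarbonyl oxide) to an alkyne.

One group separates the two drawings: the substituent on C6, an isopropyl group in the isopropyl member and a 4-chlorophenyl group in the 4-chlorophenyl member. The sulfine in each member is a chain of three atoms, C6, S9 and O4. C6 is double-bonded to S9, S9 carries a formal positive charge, and O4, singly bonded to S9, carries a formal negative charge. Besides its group, C6 bears one hydrogen. The partner is the same alkyne in both members: C7 and C5 are joined by a triple bond, C5 is the terminal carbon with its hydrogen, and C7 bears a furan ring, attached through the ring carbon next to the furan oxygen.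

In both reactions two bonds form, C6-C7 and O4-C5, and no drawn bond breaks. C6-S9 drops to a single bond. C7-C5 drops to a double bond. The changed group sits directly on C6, an atom that gains a bond. The isopropyl group is attached through its central carbon, which carries two methyl groups. The 4-chlorophenyl group is attached through a carbon of its benzene ring, and its chlorine stands on the ring carbon opposite that point of attachment.

Each product is a neutral five-membered ring of C6, S9, O4, C5 and C7, with sulfur and oxygen side by side. C7 keeps the furan ring, and C6, drawn with a defined configuration, keeps its hydrogen and the group of its member.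

For either member a barrier is the height above the separated molecules; gaps of 1.0 kcal/mol or less are left uncalled; each structure is the one optimised at B3LYP-D3(BJ)/def2-SVP, whatever the level of its energy; electronic energy and the gas phase apply to every barrier here.

At B3LYP-D3(BJ)/def2-SVP the barrier is 10.1 kcal/mol for the isopropyl member and 7.8 kcal/mol for the 4-chlorophenyl member; the gap is 2.3 kcal/mol, and the lower barrier is the 4-chlorophenyl member's.

At ωB97M-V/def2-TZVP the calculation gives 21.6 kcal/mol for the isopropyl member and 18.6 kcal/mol for the 4-chlorophenyl member; the 4-chlorophenyl member's is the lower by 3.0 kcal/mol.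

The change from B3LYP-D3(BJ)/def2-SVP to ωB97M-V/def2-TZVP moves the isopropyl member's barrier by +11.5 kcal/mol and the 4-chlorophenyl member's by +10.8 kcal/mol; the gap, the 4-chlorophenyl member's barrier less the isopropyl member's, goes from -2.3 kcal/mol to -3.0 kcal/mol: a move of 0.7 kcal/mol.

Taking the counted pairs of the class together, 613 pairs of 496 reactions, a barrier's move has a median size of 10.3 kcal/mol, a gap's move one of 0.5 kcal/mol, and eight of ten gaps move by no more than 1.1 kcal/mol; the order that is called at B3LYP-D3(BJ)/def2-SVP, in 310 pairs, stands at ωB97M-V/def2-TZVP in 240, is turned round in none and is too close to call in 70; this pair is one of those counted.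

As for a further pair of this class, what the gap is at B3LYP-D3(BJ)/def2-SVP serves as the estimate at ωB97M-V/def2-TZVP, and eight of ten stay within 1.1 kcal/mol of that; a single barrier is another matter: its median move, 10.3 kcal/mol, is at least twice the gap's, 0.5 kcal/mol; what is counted is what the change of level does to a pair's gap, not the error of either level.

This pair's gap moves by 0.7 kcal/mol, within the allowance of 1.1 kcal/mol; the pair's order holds: the 4-chlorophenyl member has the lower barrier at B3LYP-D3(BJ)/def2-SVP and at ωB97M-V/def2-TZVP.

How often such an estimate holds was counted on some computed cases of the class; for further cases it may hold less often.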